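Read as drawn, the structures place two different aryl groups at the two carbons of the reacting chain: `Fc1c(F)c(F)c([C:9](=[O:8])[N-:2][N+:6]#[C:7]c2ccccc2)c(F)c1F>>Fc1c(F)c(F)c(-[c:9]2[o:8][c:7](-c3ccccc3)[n:6][n:2]2)c(F)c1F`. As drawn, from left to right, this step is a ring closure of an N-acyl nitrile imine to a 1,3,4-oxadiazole.

In the reactant, C9 bears a pentafluorophenyl group, a benzene ring with fluorine on all five of its remaining carbons, two of them next to the ring carbon joined to C9. C7 bears an unsubstituted phenyl group. Between and beside these two carbons runs an open chain of five atoms. O8 stands on C9 as a carbonyl oxygen, and C9 is singly bonded to N2. N2 bears the formal negative charge and is bonded to N6. N6 bears the formal positive charge and is triply bonded to C7. O8 and C7 are the two ends of this chain, and no hydrogen stands on any of its five atoms.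

The one new bond is C7-O8, which joins these two ends. No drawn bond breaks. C9-O8 drops to a single bond, and N2-C9 rises to a double bond. C7-N6, a triple bond in the reactant, is a double bond in the product as written with localised bonds. The nitrogen-nitrogen bond stands on both sides of the arrow. The product is a five-membered ring of O8, C9, N2, N6 and C7, free of formal charges, in which O8 bears two ring carbons, C9 the pentafluorophenyl group and C7 the phenyl group.

Gas phase, electronic energies, barriers from the reactant at its lowest located minimum; the geometries come from B3LYP-D3(BJ)/def2-SVP. This step's barrier reads 7.1 kcal/mol at B3LYP-D3(BJ)/def2-SVP and 7.1 kcal/mol at B3LYP-D3(BJ)/def2-TZVP, a move by 0.0 kcal/mol. Over 97 steps of the class, computed alike, that change has a median of -0.2 kcal/mol; its middle eight tenths run from -0.9 kcal/mol to -0.1 kcal/mol: this step lies over the upper end of that span. A small median move, -0.2 kcal/mol: what counts on a next step of this class computed alike is the allowance, 0.7 kcal/mol around the barrier at B3LYP-D3(BJ)/def2-SVP with the median added: it held in eight of ten or more of these steps. For this step the sum is 6.9 kcal/mol and the barrier at B3LYP-D3(BJ)/def2-TZVP 7.1 kcal/mol: 0.2 kcal/mol apart, within the allowance; the allowance is the longer of the span's two sides, so a step beyond the span's nearer end can still lie within the allowance; with nothing added the two barriers lie 0.0 kcal/mol apart; this step is one of the 97 steps counted.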